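What could the forecaster see? The two drawn structures, the list of bonds that change, the method and the medium. No energy, no length, no bond order. I start from the same place.

The reactant is `C/[C:7](N)=[C:4](/N)[C:6](=O)[C:1]#N`. C7 carries a methyl group and an amino group. C4 carries the other amino group and the carbonyl carbon C6. C6 carries the cyano carbon C1. The product is `C[C:7]1(N)[C:6](=O)[C:4]1(N)[C:1]#N`. I read off the changes. C6-C7 forms. C4-C1 forms. C6-C1 breaks. The product has a three-membered ring of C7, C6 and C4, and the cyano group now sits on C4. C4-C7 drops to a single bond. At the saddle point the reacting atoms form a ring of four atoms.

Now the forecaster's reasoning. The forecaster pictured a shift of the cyano group coupled to a ring closure. It reasoned that the reactant was stabilised by conjugation between the amino groups, the double bond, the carbonyl and the cyano group. It reasoned that this conjugation would be destroyed when the small ring closed. The forecaster thought the product would be a costly species, so the step should cost energy. From that the forecaster inferred a transition state that should look like the product. The new bonds were expected to be already fairly short there. It expected the closing ring bond to be the shorter of the two new bonds. For the barrier the forecaster argued that loss of conjugation, the cost of the small ring and the cost of moving a cyano group would all have to be paid.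

I turn to the calculation, geometry to begin with. The ring-closing contact: the optimised saddle point has C6-C7 measuring 1.57 Å at the transition state. On this distance, the forecast of 1.95 Å for C6-C7 was 0.38 Å too long. For reference, the finished ring bond is C6-C7 measuring 1.47 Å at the product end of the path.

Next the migrating cyano carbon. The saddle point shows C4-C1 measuring 1.89 Å at the transition state. The forecast of 2.05 Å for C4-C1 was 0.16 Å too long. The bond that the cyano group leaves is C6-C1 measuring 1.66 Å, against C6-C1 measuring 1.48 Å at the reactant end of the path.

How far has each bond come? I need a convention: bond orders are Wiberg bond orders in the IAO basis and charges are IAO charges, at B3LYP-D3(BJ)/def2-SVP. C6-C7 stands at 82% of its change in bond order at the transition state. C4-C1 stands at 35% of its change in bond order, and C6-C1 stands at 38% of its change in bond order. Over all of them, on average the three forming and breaking bonds stand at 52% of their change in bond order. As to where the saddle point lies on the path, the blind forecast that the transition state would be late does not hold: the transition state is central.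

What moves at the top? The structure has a single imaginary frequency of 457i cm-1. In that mode, of the stretching of the three forming and breaking bonds in the imaginary mode, C4-C1 makes up 62%, and of the stretching of the three forming and breaking bonds in the imaginary mode, C6-C7 makes up 2%. The sequence goes with this: along the path C6-C7 changes before C4-C1. And the path runs in one stage.

Now the energies. The convention: what follows is electronic energy at ωB97M-V/def2-TZVP on geometries from B3LYP-D3(BJ)/def2-SVP in the gas phase wherever nothing else is named, with each barrier counted from the minimum at the reactant end of the path. Between the two ends I find a reaction energy of 33.6 kcal/mol in electronic energy between the minima at the two ends of the path at ωB97M-V/def2-TZVP//B3LYP-D3(BJ)/def2-SVP in the gas phase. The climb itself is a barrier in electronic energy above the minimum at the reactant end of the path at ωB97M-V/def2-TZVP//B3LYP-D3(BJ)/def2-SVP in the gas phase that comes to 86.3 kcal/mol. Against that number, the blind forecast of 42.0 kcal/mol for the barrier in electronic energy above the minimum at the reactant end of the path at ωB97M-V/def2-TZVP//B3LYP-D3(BJ)/def2-SVP in the gas phase was 44.3 kcal/mol too low.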